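The question is how the barriers of four cycloadditions of one nitrone to four terminal alkynes rank, and which other quantity changes from member to member with them.

Start with the groups on and next to the reacting atoms. The nitrone `C1CC1[N+:7](=[CH2:4])[O-:5]` is common to all four members. Its N7 carries a cyclopropyl ring, the oxygen O5 and a double bond to the methylene carbon C4; N7 is drawn cationic and O5 anionic. The alkyne of the ethoxy member is `CCOC[C:1]#[CH:8]`: C8 is the terminal carbon and bears a hydrogen, and C1 is the inner carbon and bears the chain. The reaction of this member as drawn is `C1CC1[N+:7](=[CH2:4])[O-:5].CCOC[C:1]#[CH:8]>>CCOC[C:1]1=[CH:8][CH2:4][N:7](C2CC2)[O:5]1`. The other three alkynes are `C#CCc1cccnc1`, `C#CCCCC` and `C#CCCOC`, in the 3-pyridyl, propyl and methoxymethyl members.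

In every member the new bonds are C4-C8 and O5-C1, so two bonds form and a ring of five atoms closes through C4, C8, C1, O5 and N7. C4-N7 drops to a single bond, and the triple bond C8-C1 remains in the ring as a double bond. The reacting atoms carry the same groups throughout, apart from the chain on C1. All four chains begin with a methylene carbon on C1, and the variation starts behind it. The ethoxy member has one methylene carbon between C1 and its ether oxygen. The methoxymethyl member has two methylene carbons between C1 and its ether oxygen. The 3-pyridyl member has one methylene carbon between C1 and a pyridine ring. The propyl member has a saturated chain with no oxygen and no ring. Two members are thus ethers, one bears a pyridine ring, and one has only carbon and hydrogen in its chain.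

From these structures a forecaster could reason toward a ranking. The forecaster reasoned that the ranking would come from how the chain acts on the alkyne at the reacting carbons. It argued that a pull on the triple bond through the single bonds of the chain would ease the addition. The forecaster reasoned that the oxygen of the ethoxy member would pull hardest and that this member would have the lowest barrier. It judged that the pyridine ring would pull as well and that the 3-pyridyl member would come second. The forecaster thought that the oxygen of the methoxymethyl member would act only weakly from its distance and that a weak contact with the hydrogens on C4 should help a little. That member would come third. The forecaster argued that the saturated chain of the propyl member would give no such help and that this member would have the highest barrier.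

Now the calculation. The level is ωB97M-V/def2-TZVP//B3LYP-D3(BJ)/def2-SVP in the gas phase, the energies are given in electronic energy and a barrier is counted from the separated molecules, unless something else is named. The barriers come first. The blind forecast that the barriers would rise in the order the ethoxy member, the 3-pyridyl member, the methoxymethyl member and the propyl member does not hold: in rising order of the barrier in electronic energy above the separated molecules at ωB97M-V/def2-TZVP//B3LYP-D3(BJ)/def2-SVP in the gas phase: the 3-pyridyl member, 10.1 kcal/mol; the ethoxy member, 11.6 kcal/mol; the methoxymethyl member, 13.3 kcal/mol, and the propyl member, 13.5 kcal/mol, about the same. These four values span a range of 3.4 kcal/mol between the lowest and the highest value of the barrier in electronic energy above the separated molecules at ωB97M-V/def2-TZVP//B3LYP-D3(BJ)/def2-SVP in the gas phase in the series.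

Which other quantity changes from member to member along with the barrier? The reaction energy is the first to ask about. In rising order of the reaction energy in electronic energy between the separate, relaxed molecules of the two sides at ωB97M-V/def2-TZVP//B3LYP-D3(BJ)/def2-SVP in the gas phase: the 3-pyridyl member, -54.3 kcal/mol; the ethoxy member, -53.0 kcal/mol, and the propyl member, -53.0 kcal/mol, and the methoxymethyl member, -52.3 kcal/mol, about the same.

The remaining quantities belong to the transition state itself. The charges are IAO charges and the bond orders are of Wiberg's kind, in the IAO basis, at B3LYP-D3(BJ)/def2-SVP. How far have the two new bonds come there? The transition state is early in all four members. Take the new carbon-carbon bond. C4-C8 stands at 37% of its change in bond order at the transition state of the ethoxy member, and C4-C8 stands at 37% of its change in bond order at the transition state of the 3-pyridyl member. C4-C8 stands at 37% of its change in bond order at the transition state of the propyl member, and C4-C8 stands at 38% of its change in bond order at the transition state of the methoxymethyl member. Now the new carbon-oxygen bond. O5-C1 stands at 26% of its change in bond order at the transition state of the ethoxy member, and O5-C1 stands at 26% of its change in bond order at the transition state of the 3-pyridyl member. O5-C1 stands at 26% of its change in bond order at the transition state of the propyl member, and O5-C1 stands at 26% of its change in bond order at the transition state of the methoxymethyl member.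

What do the atoms carry at that point? The two alkyne carbons show a charge of -0.26 e on C8 at the transition state of the ethoxy member and a charge of 0.00 e on C1. Their counterparts are a charge of -0.26 e on C8 at the transition state of the 3-pyridyl member and a charge of 0.02 e on C1. Then come a charge of -0.28 e on C8 at the transition state of the propyl member and a charge of 0.03 e on C1. The fourth pair is a charge of -0.26 e on C8 at the transition state of the methoxymethyl member and a charge of 0.02 e on C1. On the nitrone side, the oxygen shows a charge of -0.45 e on O5 at the transition state of the ethoxy member, beside a charge of -0.47 e on O5 at the transition state of the 3-pyridyl member. That oxygen also carries a charge of -0.46 e on O5 at the transition state of the propyl member, beside a charge of -0.46 e on O5 at the transition state of the methoxymethyl member.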